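Notes to self on this one step. All the forecaster could see were the structures, the bonds that change, the level, the medium and what was asked; no number from the calculation reached it. The step as drawn: `C[N:9]=[N+:7]=[N-:3].Clc1cccc([C:4]#[CH:1])c1>>C[n:9]1[n:7][n:3][cH:1][c:4]1-c1cccc(Cl)c1`.

As drawn, from left to right, this step is a 1,3-dipolar cycloaddition of an azide to an alkyne. Partner A is `C[N:9]=[N+:7]=[N-:3]`, which bears N3, N7 and N9, and partner B is `[CH:1]#[C:4]c1cccc(Cl)c1`, which bears C1 and C4.

Reading the drawing: N9 carries the methyl group, N7 is the central nitrogen, and N3 is the terminal nitrogen. C4 carries the aryl ring with its meta chlorine, and C1 is the terminal alkyne carbon with its hydrogen. Two bonds form, N9-C4 and N3-C1, and they close a ring of five atoms in the product, made up of N9, N7, N3, C1 and C4.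

Now the forecaster's line of thought. The forecaster thought this pairing of an unactivated azide with an alkyne would be slow. It expected a free-energy barrier well above the purely electronic one, because bringing two molecules together should carry an entropic penalty. The forecaster argued that the methyl group on N9 and the aryl ring on C4 would get in each other's way, so that N9-C4 should be the longer of the forming bonds. It reasoned that the aryl group would polarize the alkyne and leave C1 the more electron-deficient carbon. The forecaster mistook N3 for the nucleophilic end, which in an azide is the substituted nitrogen, here N9, and so expected N3-C1 to be noticeably shorter than N9-C4. The forecaster reasoned that both forming bonds would still stand far from their final lengths at the transition state. It pictured the azide bending only modestly and the alkyne staying close to linear, so the transition state should be early on a strongly downhill path.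

On to the calculation, starting with its conventions: the level is ωB97M-V/def2-TZVP//B3LYP-D3(BJ)/def2-SVP in the gas phase, the energies are given in free energy (harmonic, 1 atm) and a barrier is counted from the separated molecules, unless something else is named. The path has a single stage. The climb splits up like this in electronic terms: the 18.4 kcal/mol of electronic energy to distort partner A, the 8.5 kcal/mol of electronic energy to distort partner B and the electronic interaction energy of -13.9 kcal/mol between them add up to the barrier of 13.0 kcal/mol in electronic energy above the separated molecules at B3LYP-D3(BJ)/def2-SVP in the gas phase. The electronic distortion energy of partner B at B3LYP-D3(BJ)/def2-SVP in the gas phase, 8.5 kcal/mol, is smaller than that of partner A, 18.4 kcal/mol.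

On the free-energy scale, the calculation arrives at a barrier of 31.4 kcal/mol at ωB97M-V/def2-TZVP//B3LYP-D3(BJ)/def2-SVP in the gas phase, in free energy (harmonic, 1 atm), above the separated molecules. The blind forecast of 28.5 kcal/mol for the barrier in free energy (harmonic, 1 atm) above the separated molecules at ωB97M-V/def2-TZVP//B3LYP-D3(BJ)/def2-SVP in the gas phase proved 2.9 kcal/mol too low.

The other end of the step comes at a reaction energy of -55.8 kcal/mol at ωB97M-V/def2-TZVP//B3LYP-D3(BJ)/def2-SVP in the gas phase, in free energy (harmonic, 1 atm), between the separate, relaxed molecules of the two sides. Turning to the frontier orbitals, the gap from the HOMO of partner A to the LUMO of partner B at B3LYP-D3(BJ)/def2-SVP, 5.6 eV, is smaller than the gap from the HOMO of partner B to the LUMO of partner A at B3LYP-D3(BJ)/def2-SVP, 6.0 eV.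

Next, the geometry of the two contacts. The optimised saddle point has N9-C4 at 2.24 Å at the transition state, and the path ends with N9-C4 at 1.37 Å at the product end of the path. The blind forecast of 2.30 Å for N9-C4 at the transition state proved 0.06 Å too long, which counts as a hit.

The second contact comes out with N3-C1 at 2.12 Å, and the path ends with N3-C1 at 1.36 Å at the product end of the path. The blind forecast of 2.15 Å for N3-C1 at the transition state proved 0.03 Å too long, which counts as a hit. N3-C1 at the transition state, 2.12 Å, is shorter than N9-C4, 2.24 Å.

Last question: how far along is the saddle point? For the definitions, charges are IAO charges and bond orders are Wiberg bond orders in the IAO basis, at B3LYP-D3(BJ)/def2-SVP. The forming pair carries a bond order of 0.25 for N9-C4 at the transition state and a bond order of 0.33 for N3-C1. Inside the two partners, the same structure has a bond order of 1.47 for N9-N7, a bond order of 2.10 for N7-N3 and a bond order of 2.49 for C4-C1. Each partner stays close to neutral, with a net charge of 0.01 e on partner A at the transition state and a net charge of -0.01 e on partner B at the transition state. The calculation assigns a synchronicity of 0.92 at the transition state, and N3-C1 and N9-C4 are about equally far along at the transition state. N9-C4 stands at 20% of its change in bond order at the transition state, and N3-C1 stands at 24% of its change in bond order. On average the two forming bonds stand at 22% of their change in bond order. The blind forecast that the transition state would be early holds: the transition state is early.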